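`OCC1(N2CCC(n3c([N:4]4[CH2:2][C:5]([CH3:6])([CH3:9])[NH:8][CH2:1][CH2:7]4)nc4ccccc43)CC2)CCCCCCC1`

Watch the ring C5-C2-N4-C7-C1-N8, the part that moves in this molecule: `OCC1(N2CCC(n3c([N:4]4[CH2:2][C:5]([CH3:6])([CH3:9])[NH:8][CH2:1][CH2:7]4)nc4ccccc43)CC2)CCCCCCC1`. N4 is bonded to the benzimidazole carbon between its ring nitrogens, C5 carries the methyls C6 and C9, and N8 carries H8. The other benzimidazole nitrogen holds a piperidine, and the piperidine nitrogen holds a cyclooctane bearing a hydroxymethyl group. The step is a piperazine ring passing out of its chair. In the chair, C6 on C5 is equatorial, C9 on C5 is axial and H8 on N8 is equatorial. OrbMol v2 (a neural network potential) supplied both geometries and energies.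

The forecaster began from cyclohexane and took the chair-to-twist-boat cost to be somewhat lower here, as carbon-nitrogen bonds and nitrogen inversion made torsions easier to change. A methyl on C5 had to be axial in either chair, and C9 was seen pressing against the axial hydrogen on C1 and across the ring toward N4. The twist-boat, the forecaster reasoned, could splay C9 away from those contacts and relieve the end form, while stiff torsions around C5 and eclipsing during passage meant the barrier fell by less than the end energy did. N4, flattened by conjugation with the electron-poor benzimidazole carbon, was thought to ease the ring nearby already, and the neighbouring piperidine was taken to hold the ring out of the aromatic plane, leaving little overlap to lose. H8 was judged small and adaptable, and the distant cyclooctane and hydroxyl groups were given no direct part. The forecaster then committed to a barrier and an end energy, both built from these adjustments.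

Now the calculation. The potential aims to copy ωB97M-V with def2-TZVPD. The ring starts as a chair and ends as a twist-boat. Barriers start from the starting minimum, in gas-phase electronic energy. The path opens with a climb of 9.4 kcal/mol to the saddle point. The path began from a single starting conformer. The guess of 9.8 kcal/mol for the barrier proved 0.4 kcal/mol too high. The step ends 2.2 kcal/mol above its start. The guess of 4.6 kcal/mol for end minus start was 2.4 kcal/mol too high. The profile also carries a return barrier of 7.2 kcal/mol. Ring pucker and the shape at nitrogen are the geometry to track along the path. In the chair the ring's puckering amplitude is 0.55 Å, at the saddle point 0.56 Å, in the twist-boat 0.69 Å. The total of the bond angles around N8 moves from about 335° through 337° in the transition state to about 330°. Worth keeping in the notes: a chair with an axial group need not be the lower of the ring's two chairs. This is the first leg of a ring inversion; the way on to the other chair was not computed.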